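Note to self, the step as drawn: `COC(=O)[C:3]1=[C:7](OC(C)=O)[O:10][C:8](=[O:2])[C:1]1=[O:5]>>COC(=O)[C:3]([C:7](OC(C)=O)=[O:10])=[C:1]=[O:5].[C-:8]#[O+:2]`.

The forecaster's first thought on seeing these structures was that the ring should throw out C8 as carbon monoxide, while the rest of the ring would reorganize into a ketene.

Reading the drawing for myself, the reactant is a five-membered ring. In that ring C8 stands between O10 and C1 and carries O2 as its carbonyl oxygen. C1 next to it carries O5, C3 carries the ester group and C7 carries the acetoxy group. C3 and C7 share the ring double bond. Both O10-C8 and C8-C1 break. On the right-hand side C1-C3 rises to a double bond, O10-C7 rises to a double bond, C8-O2 rises to a triple bond and C3-C7 drops to a single bond.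

As drawn, from left to right, this step is a loss of carbon monoxide from a furan-2,3-dione to an alpha-oxoketene.

Now the rest of the forecast. The forecaster reasoned that the ester and acetoxy groups should lower the barrier somewhat by spreading the developing charge. It expected the conversion of C7 into a carbonyl carbon to be easy. It still expected the breaking of a carbon-carbon bond between two carbonyl carbons, along with an ester carbon-oxygen bond, to be costly, and it thought the barrier should reflect that cost.

The forecaster expected C8-C1 to be further along in breaking than O10-C8. It reasoned that cleaving C8-C1 would generate the ketene directly, and that O10 should hold on to C8 for longer. So C8-C1 should be the more stretched of the pair, and O10-C8 should be stretched less. The forecaster judged that a strong release of energy and heavy bond breaking would pull against each other, and it concluded that the transition state would be central.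

On to the energies, with the conventions noted once: barriers are counted from the reactant at its lowest located minimum; unless something else is named they are given in electronic energy, in the gas phase, at ωB97M-V/def2-TZVP//B3LYP-D3(BJ)/def2-SVP.

How high is the climb? The calculation gives a barrier in electronic energy above the reactant at its lowest located minimum at ωB97M-V/def2-TZVP//B3LYP-D3(BJ)/def2-SVP in the gas phase that comes to 20.6 kcal/mol. The blind forecast of 34.0 kcal/mol for the barrier in electronic energy above the reactant at its lowest located minimum at ωB97M-V/def2-TZVP//B3LYP-D3(BJ)/def2-SVP in the gas phase lies 13.4 kcal/mol over the calculated value.

Next, the geometry of the two breaking bonds. The path starts with an O10-C8 distance of 1.42 Å at the reactant end of the path and reaches an O10-C8 distance of 2.10 Å at the transition state. The forecast of 1.85 Å for O10-C8 is 0.25 Å shorter than the calculated value.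

The carbon-carbon bond runs from a C8-C1 distance of 1.56 Å at the reactant end of the path to a C8-C1 distance of 2.03 Å at the transition state. The forecast of 2.05 Å for C8-C1 is 0.02 Å longer than the calculated value and counts as a hit.

A word on the scheme for what comes next: by bond order is meant the Wiberg bond order in the IAO basis, by charge the IAO charge, at B3LYP-D3(BJ)/def2-SVP.

Where do the bonds stand at the saddle point? The optimised structure has O10-C8 with a bond order of 0.21 at the transition state and C8-C1 with a bond order of 0.40. The rest of the frame has C1-C3 with a bond order of 1.36, C3-C7 with a bond order of 1.12 and O10-C7 with a bond order of 1.64.

On progress along the path, O10-C8 stands at 77% of its change in bond order, while C8-C1 stands at 54% of its change in bond order. The blind forecast that C8-C1 would be further along in breaking, and so the more stretched, does not hold: O10-C8 leads. The two breaking bonds have made 66% of their change in bond order on average, and the pair shows a synchronicity of 0.83 at the transition state.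

Last item, the position of the saddle point on the path. The blind forecast that the transition state would be central does not hold: the saddle point is late.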